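How do I work through this step when all I have is the drawing?

Take the drawing slowly, atom by atom: `COc1ccccc1C[S@@H+:9][Si-:7](C)C>>COc1ccccc1C[S:9][SiH:7](C)C`. On the left, S9 carries three partners: H9, the silicon Si7, and a methylene group. That methylene group leads to a benzene ring, and a methoxy group stands on the ring carbon next to the point of attachment. Si7 carries two methyl groups besides its link to S9. The formal charges sit right on the reacting atoms, positive on S9 and negative on Si7. On the right both charges are gone, and Si7 now holds the former H9, the two methyl groups and S9.

The step drawn here, read from left to right, is a shift of a hydrogen from sulfur to silicon in the Lewis adduct of a silylene with a single thiol molecule, the second half of the insertion into the S-H bond, computed in the gas phase.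

Now list what has to change. Si7-H9 forms and S9-H9 breaks, while Si7 and S9 stay joined on both sides of the arrow. That leaves some open questions. How long are these two bonds at the saddle point? How far has each one come? Where does the saddle point lie between the two ends? How high is the climb, and where does the step end?

Take the lengths. The reactant end has S9-H9 at 1.35 Å at the reactant end of the path. At the saddle point the optimised structure has lengths of 1.67 Å for Si7-H9 and 1.64 Å for S9-H9 at the transition state. The product end has Si7-H9 at 1.49 Å at the product end of the path.

To say how far each bond has come, we need a measure: bond orders are Wiberg bond orders in the IAO basis and charges are IAO charges, at B3LYP-D3(BJ)/def2-SVP. The saddle point has an Si7-H9 bond order of 0.52 at the transition state and an S9-H9 bond order of 0.43. Si7-H9 stands at 58% of its change in bond order, and S9-H9 stands at 58% of its change in bond order. Si7-H9 and S9-H9 are about equally far along at the transition state, with a synchronicity of 0.99 at the transition state. The link between the two reacting heavy atoms, drawn single on both sides, stands at an Si7-S9 bond order of 0.67 at the transition state.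

And where is the charge as the hydrogen travels? Silicon has 0.28 e on Si7 at the reactant end of the path and 0.52 e on Si7 at the transition state. Sulfur has 0.16 e on S9 at the reactant end of the path and -0.09 e on S9 at the transition state.

Next comes the position on the path. This is a central transition state, and the path has a single stage.

How high is the climb, then? For the energies, what follows is electronic energy at ωB97M-V/def2-TZVP on geometries from B3LYP-D3(BJ)/def2-SVP in the gas phase, with each barrier counted from the minimum at the reactant end of the path, wherever nothing else is named. The calculation puts this step at a barrier of 14.4 kcal/mol at ωB97M-V/def2-TZVP//B3LYP-D3(BJ)/def2-SVP in the gas phase, in electronic energy, above the minimum at the reactant end of the path. And the end of the step? Its two minima are separated by a -55.1 kcal/mol reaction energy at ωB97M-V/def2-TZVP//B3LYP-D3(BJ)/def2-SVP in the gas phase, in electronic energy, between the minima at the two ends of the path.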